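Here is the step as drawn, read from left to right: `COC(=O)[C:9]1=[C:10](C(C)=O)[C@H:4]2[CH:2]=[CH:3][C@@H:11]1[CH2:5][CH2:6]2>>COC(=O)[c:9]1[c:10](C(C)=O)[cH:4][cH:2][cH:3][cH:11]1.[CH2:5]=[CH2:6]`. The step drawn here, read from left to right, is a retro-Diels-Alder loss of an alkene from a bicyclooctadiene to an arene.

Start with what you can read off at the reacting atoms. What sits on C4 and C11, the two carbons that each lose a bond? Each is a ring-junction carbon carrying one hydrogen, and each is bonded to three ring carbons: C4 to C10, C2 and C6, and C11 to C9, C3 and C5. What stands next to them? Two of the three bridges between them are alkene bridges. In one, C10 carries an acetyl group, C9 carries a methyl ester group, and a double bond joins the two. In the other, a double bond joins C2 and C3, each with one hydrogen. The third bridge is C5-C6, a single bond between two methylene carbons.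

What do you find on the product side? There are two molecules. One is the arene, a benzene ring with an acetyl group and a methyl ester group on neighbouring carbons. The other is ethene.

Which bonds are gone? C4-C6 and C11-C5 break. Which bonds are new? None joins two atoms that were apart in the reactant. C5-C6 rises to a double bond. C4-C10, C4-C2, C9-C11 and C11-C3, drawn single on the left, gain double-bond character. C10-C9 and C3-C2, drawn double on the left, lose double-bond character.

All energies are electronic energies in the gas phase; by reaction energy is meant the difference between the separate, relaxed molecules of the two sides; both levels are run on one set of geometries, from B3LYP-D3(BJ)/def2-SVP. This step's reaction energy is 1.5 kcal/mol at M06-2X/def2-TZVP and 4.9 kcal/mol at ωB97M-V/def2-TZVP, a shift of +3.4 kcal/mol. Within the class, over 149 counted steps, the same change of level shifts the reaction energy by +3.3 kcal/mol in the median, by +2.9 kcal/mol to +3.8 kcal/mol in eight of ten; among those counted, this step lies inside that span. For a further step in this class, the estimate of the reaction energy at ωB97M-V/def2-TZVP is the value at M06-2X/def2-TZVP plus 3.3 kcal/mol; 0.5 kcal/mol is the margin, as far as that span reaches from the median; such a margin covers the move from one level to the other and says nothing of the error left at the second. For this step the rule yields 1.5 kcal/mol plus 3.3 kcal/mol, that is 4.8 kcal/mol; the calculation at ωB97M-V/def2-TZVP has 4.9 kcal/mol, a gap of 0.1 kcal/mol, inside the margin.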